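One group is all that separates the dienes `C[Si](C)(C)/[CH:2]=[CH:7]\[CH:5]=[CH2:3]` and `CO/[CH:2]=[CH:7]\[CH:5]=[CH2:3]`: C2 carries trimethylsilyl in the one and methoxy in the other. Both meet the same aldehyde, `FC[CH:6]=[O:1]`, and the trimethylsilyl case is drawn as `C[Si](C)(C)/[CH:2]=[CH:7]\[CH:5]=[CH2:3].FC[CH:6]=[O:1]>>C[Si](C)(C)[C@@H:2]1[CH:7]=[CH:5][CH2:3][O:1][C@H:6]1CF`. C2-C6 forms and C3-O1 forms, closing a ring of six atoms. C7-C5 rises to a double bond, while C2-C7, C5-C3 and C6-O1 each drop to a single bond. The varied group therefore stands directly on an atom that gains a bond, and C3, the other diene end, lies further off.

What has to be known? Does the exchange on C2 change the barrier at all, and in which direction? Does any difference reach the new bond at C2, or the distant one at C3? What happens to the charges on the carbons that join? The drawing leaves all of this open.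

Energy comes first, and its terms have to be fixed: here the level is ωB97M-V/def2-TZVP//B3LYP-D3(BJ)/def2-SVP in the gas phase, energies are told in electronic energy and a barrier is measured from the separated molecules, save where something else is named. For the barrier itself, going from the methoxy member to the trimethylsilyl member lowers the barrier in electronic energy above the separated molecules at ωB97M-V/def2-TZVP//B3LYP-D3(BJ)/def2-SVP in the gas phase by 3.1 kcal/mol, from 26.5 kcal/mol to 23.4 kcal/mol.

That figure describes the height of each saddle point and leaves its structure unexamined. What has to be known next is how each transition state is built, bond by bond and atom by atom. Two terms need defining for that: by bond order is meant the Wiberg bond order in the IAO basis, by charge the IAO charge, at B3LYP-D3(BJ)/def2-SVP. Where does each transition state stand on the path? The transition state is central in both members.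

The bond to question next is the one at the changed atom, C2-C6. How far has it come in each member, and do C3 and O1 carry different charges? The two members are about the same in the share of its change in bond order that C2-C6 has made, the charge on C3 and the charge on O1, all at the transition state.

That leaves C3-O1, the bond away from the group. How far has it travelled in each case? C3-O1 has covered 40% of the way to its product bond order at the transition state of the methoxy member, and C3-O1 has covered 35% of the way to its product bond order at the transition state of the trimethylsilyl member.

The atom that carries the group is C2, and its charge needs checking directly. The charge on C2 at the transition state of the trimethylsilyl member, -0.43 e, is more negative than that at the transition state of the methoxy member, 0.05 e. Its partner in the new bond is C6, and that atom needs the check too: the charge on C6 at the transition state of the methoxy member, 0.13 e, is more negative than that at the transition state of the trimethylsilyl member, 0.16 e.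

Where does each member end up once the ring has closed? The reaction energy in electronic energy between the separate, relaxed molecules of the two sides at ωB97M-V/def2-TZVP//B3LYP-D3(BJ)/def2-SVP in the gas phase for the methoxy member, -26.7 kcal/mol, is higher than that for the trimethylsilyl member, -29.8 kcal/mol.

One doubt remains: does the comparison of barriers hang on the method? The geometry calculation has barriers of its own: the barrier in electronic energy above the separated molecules at B3LYP-D3(BJ)/def2-SVP in the gas phase for the trimethylsilyl member, 16.7 kcal/mol, is lower than that for the methoxy member, 20.6 kcal/mol.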